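`Fc1ccccc1[C:7]#[N+:4][S-:3].CO[CH:6]=[CH2:2]>>CO[C@@H:6]1[S:3][N:4]=[C:7](c2ccccc2F)[CH2:2]1`

`CCC[C:7]#[N+:4][S-:3].CO[CH:6]=[CH2:2]>>CCC[C:7]1=[N:4][S:3][C@@H:6](OC)[CH2:2]1`

One class holds both reactions shown: taken from left to right as drawn, either one is a 1,3-dipolar cycloaddition of a nitrile sulfide to an alkene.

The 2-fluorophenyl member and the propyl member differ in one group, the substituent on C7: a 2-fluorophenyl ring in one, a propyl chain in the other. On the left-hand side of each reaction stand two molecules. One is a nitrile sulfide, its atoms C7, N4 and S3 in a chain, with a triple bond between C7 and N4, a formal positive charge on N4 and a formal negative charge on S3. The other is methyl vinyl ether, whose double bond joins C2, a methylene end, to C6, the carbon bearing the methoxy group. The right-hand side of each is one molecule, a five-membered ring of one sulfur, one nitrogen and three carbons, with no formal charges. In both members C7-C2 forms and S3-C6 forms. No drawn bond breaks outright: C2-C6 drops to a single bond, and C7-N4, triple on the left-hand side, is double on the right-hand side. The changed group stands directly on C7 on both sides, an atom whose bonds change: at the end of the nitrile sulfide on the left, on a ring carbon on the right. In the 2-fluorophenyl member the fluorine lies further off, on the ring carbon next to the one attached to C7. In the propyl member a methylene is attached to C7, and the other two carbons of the chain lie further off.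

The level B3LYP-D3(BJ)/def2-SVP and electronic energy are common to the four reaction energies; for both members the reaction energy is taken between the separate, relaxed molecules of the two sides, right-hand side less left-hand side; lower means more negative or less positive, and a lower member is named only where the two differ by more than 1.0 kcal/mol; the structures of reactants and products were optimised once, in the gas phase, and both media use them.

The 2-fluorophenyl member has a reaction energy of -43.1 kcal/mol in the gas phase, the propyl member one of -43.0 kcal/mol; the two differ by 0.1 kcal/mol: too close to call.

For the reaction energy in a conductor-like polarizable continuum model of acetonitrile the calculation returns -41.2 kcal/mol for the 2-fluorophenyl member and -40.1 kcal/mol for the propyl member; the two differ by 1.1 kcal/mol, with the 2-fluorophenyl member the lower.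

Run the propyl member's reaction forwards and the 2-fluorophenyl member's backwards, on paper: the energy of that exchange is the propyl member's reaction energy less the 2-fluorophenyl member's.

The shifts from the gas phase to the conductor-like model of acetonitrile are +1.9 kcal/mol (the 2-fluorophenyl member) and +2.9 kcal/mol (the propyl member); the difference between the two changes by 1.0 kcal/mol, from +0.1 kcal/mol to +1.1 kcal/mol.

In this class, where 1,131 pairs of 621 reactions are counted, signs aside, the median is 2.7 kcal/mol for a reaction energy's shift and 0.8 kcal/mol for a difference's change, and 1.6 kcal/mol bounds the change in eight pairs out of ten; a lower member is named in the gas phase in 879 pairs; in the conductor-like model of acetonitrile that member stays lower in 811, gives way in 2, and the call is too close in 66; this pair was itself counted.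

On a further pair from this class, take the difference as it stands in the gas phase and use that value in the conductor-like model of acetonitrile: eight pairs out of ten stay within 1.6 kcal/mol; the ranking is kept in 811 of 879 ranked pairs; one reaction energy alone shifts by 2.7 kcal/mol in the median, at least double the 0.8 kcal/mol of a difference; agreement between the two settings is counted; the accuracy of the continuum model is a separate matter.

The rule, applied to this pair, misses by 1.0 kcal/mol, within the 1.6 kcal/mol allowed; and a ranking is possible in the conductor-like model of acetonitrile (the 2-fluorophenyl member lower) but not in the gas phase.

How often such an estimate holds was counted on some computed cases of the class; for further cases it may hold less often.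

On the same geometries the more reliable ωB97M-V/def2-TZVP gives gas-phase reaction energies of -51.3 kcal/mol for the 2-fluorophenyl member and -49.1 kcal/mol for the propyl member. By those values the 2-fluorophenyl member has the lower reaction energy.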